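Which bonds have to be made and broken in `CO[C:7](=[CH2:5])[CH-:1][N+:3](C1CCC1)=[CH2:8]>>CO[C:7]1=[CH:1][N:3](C2CCC2)[CH2:8][CH2:5]1`? Read the labels with me. C8-C5 forms, and no drawn bond breaks outright. In the drawing, N3-C8 drops to a single bond, C7-C5 drops to a single bond, and C1-C7 rises to a double bond. And the formal charges? The left side has a plus on N3 and a minus on C1, and the right side has none. Count around the product and you find a five-membered ring, with a cyclobutyl group on the nitrogen and a methoxy group on the ring.

As drawn, from left to right, this step is a 1,5-electrocyclisation of a C-vinyl azomethine ylide.

So what is open? How high is the climb to the saddle point? And when somebody tells you "the barrier", which number do they mean, and how far apart do the candidates lie?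

Let us fix the convention: unless something else is named, an energy here is an electronic energy at ωB97M-V/def2-TZVP on geometries from B3LYP-D3(BJ)/def2-SVP in the gas phase and a barrier is counted from the reactant at its lowest located minimum. The ring closure comes with an 11.0 kcal/mol barrier at ωB97M-V/def2-TZVP//B3LYP-D3(BJ)/def2-SVP in the gas phase, in electronic energy, above the reactant at its lowest located minimum. That is your starting point, the bare electronic number.

Now let the molecule vibrate. Zero-point energy is the vibrational energy that a molecule keeps even in its lowest vibrational state. With that term included, the calculation shows a 10.9 kcal/mol barrier at ωB97M-V/def2-TZVP//B3LYP-D3(BJ)/def2-SVP in the gas phase, in electronic energy with zero-point energy, above the reactant at its lowest located minimum. How large is the shift from that one term? At B3LYP-D3(BJ)/def2-SVP in the gas phase, electronic energy with zero-point energy in place of electronic energy moves the barrier, counted from the reactant at its lowest located minimum, by 0.1 kcal/mol: the two values count as about the same.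

Take enthalpy next, and you meet a 10.3 kcal/mol barrier at ωB97M-V/def2-TZVP//B3LYP-D3(BJ)/def2-SVP in the gas phase, in enthalpy, above the reactant at its lowest located minimum. Free energy brings us to an 11.5 kcal/mol barrier at ωB97M-V/def2-TZVP//B3LYP-D3(BJ)/def2-SVP in the gas phase, in free energy (harmonic, 1 atm), above the reactant at its lowest located minimum. And the shift from electronic to free energy? At B3LYP-D3(BJ)/def2-SVP in the gas phase, free energy (harmonic, 1 atm) in place of electronic energy moves the barrier, counted from the reactant at its lowest located minimum, by 0.5 kcal/mol: the two values count as about the same.

Swap in the other treatment of the low modes and you have an 11.3 kcal/mol barrier at ωB97M-V/def2-TZVP//B3LYP-D3(BJ)/def2-SVP in the gas phase, in free energy (low modes after Grimme, 1 atm), above the reactant at its lowest located minimum. What remains is the standard state, where the two free energies stand at an 11.5 kcal/mol barrier at ωB97M-V/def2-TZVP//B3LYP-D3(BJ)/def2-SVP in the gas phase, in free energy (harmonic, 1 M), above the reactant at its lowest located minimum and an 11.3 kcal/mol barrier at ωB97M-V/def2-TZVP//B3LYP-D3(BJ)/def2-SVP in the gas phase, in free energy (low modes after Grimme, 1 M), above the reactant at its lowest located minimum.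

Where does the step lead? The step has a -43.6 kcal/mol reaction energy at ωB97M-V/def2-TZVP//B3LYP-D3(BJ)/def2-SVP in the gas phase, in electronic energy, between the minima at the two ends of the path. The calculation gives a -37.8 kcal/mol reaction energy at B3LYP-D3(BJ)/def2-SVP in the gas phase, in electronic energy, between the minima at the two ends of the path.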